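Two dienes stand side by side, `C=C/C=C/c1ccco1` and `C=C/C=C/COC`, and each faces the same aldehyde, `O=CCc1ncco1`. The labelled reaction of the 2-furyl member is `c1coc(/[CH:3]=[CH:7]/[CH:2]=[CH2:1])c1.c1coc(C[CH:6]=[O:5])n1>>c1coc([C@@H:3]2[CH:7]=[CH:2][CH2:1][C@@H:6](Cc3ncco3)[O:5]2)c1`. The methoxymethyl member is drawn the same way, with its own group in place of the furan ring. That group is the one change, and it sits on C3, an atom that gains a bond. The furan ring is bound straight to C3 through a ring carbon, while the methoxymethyl group is bound to C3 through its methylene carbon. C1 is a bare methylene end, and C6 is the aldehyde carbon. Two bonds form, C1-C6 and C3-O5, and the product holds a six-membered ring with one oxygen. C2-C7 rises to a double bond, and C1-C2, C3-C7 and C6-O5 drop to single bonds.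

What should that change do to the barrier? The forecaster reasoned that the aldehyde would be a weak partner for the diene. It expected the diene to donate into the carbonyl, with positive charge building at C3. The forecaster argued that the 2-furyl ring would feed density into the diene and spread that charge across the furan. It thought the methoxymethyl group would offer no conjugation through its saturated carbon. The forecaster expected the 2-furyl member to have the lower barrier and put a figure on the gap.

Unless the sentence names something else, read every energy as electronic energy at ωB97M-V/def2-TZVP on geometries from B3LYP-D3(BJ)/def2-SVP in the gas phase and every barrier as measured from the separated molecules. Each member's transition state is the exo one; the endo paths are not compared here. The blind forecast that the 2-furyl member would have the lower barrier does not hold: the barrier in electronic energy above the separated molecules at ωB97M-V/def2-TZVP//B3LYP-D3(BJ)/def2-SVP in the gas phase for the methoxymethyl member, 20.8 kcal/mol, is lower than that for the 2-furyl member, 23.6 kcal/mol. As for the size of the gap, the blind forecast of 2.0 kcal/mol for the gap by which the 2-furyl member would lie below the other, both barriers taken in electronic energy above the separated molecules at ωB97M-V/def2-TZVP//B3LYP-D3(BJ)/def2-SVP in the gas phase, came out 4.8 kcal/mol too large. Between the two members, the barrier in electronic energy above the separated molecules at ωB97M-V/def2-TZVP//B3LYP-D3(BJ)/def2-SVP in the gas phase of the methoxymethyl member lies 2.8 kcal/mol below that of the 2-furyl member.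

What do the transition states show, one bond at a time? The bond orders are of Wiberg's kind, in the IAO basis and the charges are IAO charges, at B3LYP-D3(BJ)/def2-SVP. C3 bears the varied group. The bond to ask about is C3-O5. In the calculation, the share of its change in bond order that C3-O5 has made at the transition state of the 2-furyl member, 24%, is smaller than that at the transition state of the methoxymethyl member, 33%. For the bond at the methylene end of the diene, the share of its change in bond order that C1-C6 has made at the transition state of the methoxymethyl member, 48%, is smaller than that at the transition state of the 2-furyl member, 56%. Inside the 2-furyl member, C1-C6 is further along than C3-O5 at the transition state of the 2-furyl member.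

How is the charge spread over the reacting atoms? On the carbon that bears the group, the charge on C3 at the transition state of the 2-furyl member, -0.03 e, is more negative than that at the transition state of the methoxymethyl member, 0.01 e. At its oxygen partner, the charge on O5 at the transition state of the methoxymethyl member, -0.47 e, is more positive than that at the transition state of the 2-furyl member, -0.51 e. For the atoms of the carbon-carbon bond, the two members are about the same in the charge on C1 and the charge on C6, all at the transition state.

Where on the path does each transition state stand? The transition state of the 2-furyl member is early, while the transition state of the methoxymethyl member is central.

Where does the step end? The reaction energy in electronic energy between the separate, relaxed molecules of the two sides at ωB97M-V/def2-TZVP//B3LYP-D3(BJ)/def2-SVP in the gas phase for the 2-furyl member, -26.1 kcal/mol, is higher than that for the methoxymethyl member, -29.9 kcal/mol.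

How do the two barriers stand at the level used for the geometries? The barrier in electronic energy above the separated molecules at B3LYP-D3(BJ)/def2-SVP in the gas phase for the 2-furyl member, 18.2 kcal/mol, is higher than that for the methoxymethyl member, 14.8 kcal/mol.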